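The bonds to be broken and made are the four of the ring in `CC[C@@:1]1(CC(=O)OC)[CH2:9][C:7](=O)[O:6]1>>CC[C:1](CC(=O)OC)=[O:6].O=[C:7]=[CH2:9]`: C9-C1 and O6-C7 break, C9-C7 and C1-O6 rise to double bonds. As drawn, from left to right, this step is a [2+2] cycloreversion of a beta-lactone to a ketene and a carbonyl compound.

The reactant `CC[C@@:1]1(CC(=O)OC)[CH2:9][C:7](=O)[O:6]1` is built around a four-membered ring of C1, C9, C7 and O6. C1 and C7 stand across the ring from each other, each joined to both C9 and O6. The two bonds that break are therefore opposite sides of the ring and share no atom. C7 is the lactone carbonyl carbon: it carries an exocyclic oxygen and is bonded to the ring oxygen O6 and to C9. C9 is a ring methylene, with two hydrogens and no substituent. C1 is the substituted ring carbon: besides O6 and C9, it bears an ethyl group and a side chain, a methylene carrying a methyl ester. C1 is a quaternary stereocentre, the only stereocentre in the molecule. The ethyl group and the side chain have no bond on the list of changes.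

No new bond joins atoms that were apart, and one molecule gives two, with every atom of the reactant ending up in one of them. In `CC[C:1](=[O:6])CC(=O)OC`, C1 is a ketone carbon with O6 as its oxygen, flanked by the ethyl group and the side chain, and with three neighbours it is now no stereocentre. In `[CH2:9]=[C:7]=O`, the ketene, C9 is the terminal methylene on C7, and C7 keeps its exocyclic oxygen.

The geometries come from B3LYP-D3(BJ)/def2-SVP; the barriers, electronic energies in the gas phase, count from the reactant at its lowest located minimum. 51.1 kcal/mol at B3LYP-D3(BJ)/def2-SVP, 56.5 kcal/mol at ωB97M-V/def2-TZVP: this step's barrier moves by +5.4 kcal/mol between the two. Among the 161 steps of its class computed alike the median move is +5.4 kcal/mol; between +3.5 kcal/mol and +7.9 kcal/mol lie eight of ten: this step lies inside that span. For a next step of this class computed alike: add the class's median to the barrier at B3LYP-D3(BJ)/def2-SVP and allow for 2.5 kcal/mol: so near the sum came to the barrier at ωB97M-V/def2-TZVP in eight of ten or more of these steps. Held against this step: the sum, 56.5 kcal/mol, lies 0.0 kcal/mol from the barrier at ωB97M-V/def2-TZVP, 56.5 kcal/mol: inside the allowance.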